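The forecaster saw the drawn structures, the bonds that change, the level of theory and the medium, and it saw no number of the calculation. The drawing is this step: `C[C:3]([CH:9]=[CH2:6])=[CH2:7].FC(F)[CH:4]=[O:1]>>C[C:3]1=[CH:9][CH2:6][O:1][C@H:4](C(F)F)[CH2:7]1`.

As drawn, from left to right, this step is a hetero-Diels-Alder reaction of a diene with a heterodienophile.

Partner A is `[CH2:6]=[CH:9][C:3](=[CH2:7])C`, which bears C3, C6, C7 and C9, and partner B is `[O:1]=[CH:4]C(F)F`, which bears O1 and C4.

C3 carries the methyl group, and C4 carries the difluoromethyl group. Two new bonds must form, C7-C4 and C6-O1, and the product is a ring of six atoms: O1, C4, C7, C3, C9 and C6. In that ring C3-C9 rises to a double bond, while C7-C3 and C9-C6 drop to single bonds. C4-O1 drops to a single bond as well.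

What can be reasoned from that drawing alone? The forecaster reasoned that the two fluorines make C4 strongly electrophilic. It reasoned that the methyl group on C3 makes C7 more nucleophilic. The forecaster expected C7-C4 to have come a good deal further than C6-O1 at the transition state, with the carbon-oxygen bond still long. It expected the transition state to be early in bond formation overall.

And the height of the barrier? It reasoned that the aldehyde carbonyl is activated and that partner A is rich in electrons. It expected the loss of translational and rotational freedom to add an entropic cost to the free energy barrier.

Now the calculation, and first the question of what lies between the two sides. Its saddle point is endo, with a ring of six reacting atoms and a single imaginary frequency of 498i cm-1. The path has a single stage.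

How high is that saddle point? The setting, unless another is named: free energy (harmonic, 1 M), ωB97M-V/def2-TZVP//B3LYP-D3(BJ)/def2-SVP, the gas phase, with a barrier measured from the separated molecules. For the step as a whole, the calculation has a reaction energy that comes to -17.4 kcal/mol between the separate, relaxed molecules of the two sides, in free energy (harmonic, 1 M) at ωB97M-V/def2-TZVP//B3LYP-D3(BJ)/def2-SVP in the gas phase.

The electronic side of the climb comes next, starting with what each partner must pay to reach its shape at the saddle point. The electronic distortion energy of partner A at B3LYP-D3(BJ)/def2-SVP in the gas phase, 24.3 kcal/mol, is larger than that of partner B, 13.9 kcal/mol. Against that cost stands an electronic interaction energy of -26.4 kcal/mol between the two distorted partners at the transition state at B3LYP-D3(BJ)/def2-SVP in the gas phase. The 24.3 kcal/mol of electronic energy to distort partner A, the 13.9 kcal/mol of electronic energy to distort partner B and the electronic interaction energy of -26.4 kcal/mol between them add up to the barrier of 11.8 kcal/mol in electronic energy above the separated molecules at B3LYP-D3(BJ)/def2-SVP in the gas phase.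

Back in free energy, the climb comes out as a 31.4 kcal/mol barrier above the separated molecules, in free energy (harmonic, 1 M) at ωB97M-V/def2-TZVP//B3LYP-D3(BJ)/def2-SVP in the gas phase. The blind forecast of 28.0 kcal/mol for the barrier in free energy (harmonic, 1 M) above the separated molecules at ωB97M-V/def2-TZVP//B3LYP-D3(BJ)/def2-SVP in the gas phase lies 3.4 kcal/mol under the calculated value.

How long are the two forming bonds at the saddle point? The optimised structure has a C7-C4 distance of 2.01 Å at the transition state. The forecast of 2.10 Å for C7-C4 is 0.09 Å longer than the calculated value and counts as a hit. For the carbon-oxygen bond, the same structure has a C6-O1 distance of 2.16 Å. The forecast of 2.65 Å for C6-O1 is 0.49 Å longer than the calculated value. The product end of the path has a C7-C4 distance of 1.53 Å at the product end of the path and a C6-O1 distance of 1.41 Å.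

Has charge moved between the partners by then? Charges are IAO charges and bond orders are Wiberg bond orders in the IAO basis, at B3LYP-D3(BJ)/def2-SVP. Partner A has given up 0.26 e of charge at the transition state, and partner B has taken up 0.26 e of charge at the transition state.

That leaves the question of how far the step has come at the saddle point. The two forming bonds show a C7-C4 bond order of 0.47 at the transition state and a C6-O1 bond order of 0.28. Along the carbon chain of partner A the same point has a C3-C9 bond order of 1.34, a C7-C3 bond order of 1.38 and a C9-C6 bond order of 1.56, and the carbonyl of partner B has a C4-O1 bond order of 1.47. C7-C4 stands at 47% of its change in bond order, and C6-O1 stands at 29% of its change in bond order. In the motion across the saddle point, C7-C4 makes up 70% of the stretching of the two forming bonds in the imaginary mode. On average the two forming bonds stand at 38% of their change in bond order at the transition state. The blind forecast that the transition state would be early holds: the saddle point is early.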